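The bonds to be made and broken are read from the atom labels of the reaction `C=C/[C:2](N)=[N:5]\[C:3](=C)[CH3:8]>>C=C[C:2](N)([N:5]=[C:3]=C)[CH3:8]`. The bonds that change in this step: a carbon-carbon bond forms, a carbon-carbon bond breaks, a carbon-nitrogen single bond becomes a double bond and a carbon-nitrogen double bond becomes a single bond; the members of its class, steps that start from one molecule, drawn from two public data sets and recomputed here, share this pattern. For the class it counts which bonds change and which of them share an atom, nothing else in the molecule; no member has more than 10 non-hydrogen atoms.

C8-C2 forms and C8-C3 breaks: C8 is bonded to C3 in the reactant and to C2 in the product. In the same step C2-N5 drops to a single bond and C3-N5 rises to a double bond. The reactant is an open-chain amidine. Its carbon C2 carries a vinyl group and an amino group and is doubly bonded to N5. N5 carries neither hydrogen nor any other substituent, and its second bond goes to C3. C3 carries a terminal methylene group through a double bond, and it also carries the methyl carbon C8, which has three hydrogens. The chain C2, N5, C3 has N5 at its centre, with C8 attached at the C3 end. At the saddle point the reacting atoms C2, N5, C3 and C8 form a ring of four atoms. The product is a ketenimine. New in it are the C8-C2 bond, which gives C2 four single bonds, to the vinyl group, the amino group, the methyl group and N5, and the C3-N5 double bond, with C3 now bearing two double bonds, one to N5 and one to the methylene carbon.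

One level throughout, B3LYP-D3(BJ)/def2-SVP, geometries and harmonic frequencies included; 298.15 K, an ideal gas at 1 atm; in this class one molecule passes through the saddle point; each barrier is taken from the minimum at the reactant end of the path. Three terms lead from the electronic barrier to the free energy of activation: zero-point energy, thermal enthalpy, and minus the temperature times the entropy, each as a change. -3.8 kcal/mol: that is the correction of this step, whose barrier is 91.7 kcal/mol in electronic energy and 87.9 kcal/mol in free energy. 139 of this class's steps give a median correction of -2.2 kcal/mol; their middle four fifths span -4.0 kcal/mol to -0.6 kcal/mol; the step told here lies inside that range. A margin of 1.8 kcal/mol around the electronic barrier less 2.2 kcal/mol took in at least four in five of these steps: keep it for a further step. For this step the median correction gives 89.5 kcal/mol, the computed barrier 87.9 kcal/mol: a gap of 1.6 kcal/mol, inside the margin.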